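Exam question: which bonds have to be made and broken in the step `[CH:3]#[N+:8][S-:5].C/[CH:1]=[N:6]/C>>C[C@@H:1]1[CH:3]=[N:8][S:5][N:6]1C`, and what is its reaction energy?

The step drawn here, read from left to right, is a 1,3-dipolar cycloaddition of a nitrile sulfide to an imine. This way round is one of two ways in which these two partners could add; calculation alone does not settle which way such partners take in an experiment.

The bonds to be made are C3-C1 and S5-N6, and both are new on the product side. No bond is lost outright. C1-N6 drops to a single bond. C3-N8 is drawn as a triple bond in the reactant and as a double bond in the product.

The nitrile sulfide `[CH:3]#[N+:8][S-:5]` is a chain of C3, N8 and S5, with a formal positive charge on N8 and a formal negative charge on S5. The imine `C/[CH:1]=[N:6]/C` has its double bond between C1 and N6. A methyl group sits on C1 and another on N6, C3 bears a hydrogen atom, and S5 bears no substituent.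

The one product, `C[C@@H:1]1[CH:3]=[N:8][S:5][N:6]1C`, is a neutral five-membered ring. C1 now bears four different groups and is drawn as a stereocentre of one configuration.

The class is one in which two molecules become one; the geometries, the harmonic frequencies and the energies all come from one level, B3LYP-D3(BJ)/def2-SVP in the gas phase; the two reaction energies told here are taken between the separate, relaxed molecules of the two sides, as the product side's energy less the reactant side's. This step's reaction energy is -29.3 kcal/mol in electronic energy and -24.4 kcal/mol with zero-point energy: a correction of +4.9 kcal/mol. Joining two molecules into one turns part of their free motion into vibrations; each vibration holds zero-point energy even at absolute zero, and the product side carries more of that energy. Across all classes, over 22,029 computed steps in which two molecules become one (none larger than 28 non-hydrogen atoms), around a median of +4.5 kcal/mol, four in five of the corrections lie from +3.4 kcal/mol to +5.6 kcal/mol; without a class to go by, the estimate is the electronic reaction energy plus 4.5 kcal/mol, give or take 1.1 kcal/mol. That count is mostly of cycloadditions, though, and a whole class of any kind can lie outside its margin. For the 69 steps counted in this class alone the correction has a median of +3.9 kcal/mol and spans +3.4 kcal/mol to +4.7 kcal/mol in four cases of five; this step lies over that range. With the class known, add 3.9 kcal/mol to a further step's electronic reaction energy to get the one with zero-point energy, with a margin of 0.8 kcal/mol, as far as that range reaches from the median; both margins are on the correction between the two kinds of energy, neither on the level's own error. Worked on this step, the rule by the count of molecules gives -24.8 kcal/mol; computed: -24.4 kcal/mol; 0.4 kcal/mol apart, inside the count's margin of 1.1 kcal/mol. The class's rule on this step: -29.3 kcal/mol plus 3.9 kcal/mol gives -25.4 kcal/mol, 1.0 kcal/mol from the computed -24.4 kcal/mol, outside the class's margin of 0.8 kcal/mol; of the two the rule by the count of molecules lands nearer. B3LYP-D3(BJ)/def2-SVP puts this step's electronic reaction energy too high: on the same geometries ωB97M-V/def2-TZVP gives -38.0 kcal/mol.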